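At the reactant end of the path stand two molecules: a carbonyl oxide built on a four-membered carbon ring, and an alcohol whose chain ends in a methyl ester. The reaction as drawn is `C1C[C:2](=[O+:4][O-:3])C1.COC(=O)CC[OH:9]>>COC(=O)CC[O:9][C:2]1([O:4][OH:3])CCC1`. The step drawn here, read from left to right, is an addition of the O-H bond of a single water or alcohol molecule across a carbonyl oxide, computed in the gas phase.

Read the left-hand side atom by atom. C2 is a ring carbon with two ring neighbours, and it is double-bonded to O4. O4 bears the formal positive charge and carries O3, which bears the formal negative charge. In the alcohol, O9 carries H9, and two methylene groups separate O9 from the carbonyl carbon of the ester group. Now the right-hand side. C2 has four neighbours there: its two ring carbons, O4 and O9. The former H9 is bonded to O3, and the formal charges are gone. The drawing thus fixes the bookkeeping. C2-O9 forms, O3-H9 forms and O9-H9 breaks, so H9 passes from O9 to O3. C2-O4, drawn double on the left, drops to a single bond. The four-membered ring and the ester group are drawn alike on both sides.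

What the drawing leaves open is the energy of this change and the place of the transition state on the way. For the energies that come, note that unless something else is named, an energy here is an electronic energy at B3LYP-D3(BJ)/def2-SVP in the gas phase and a barrier is counted from the complex of the two partners. For the bonds, bond orders are Wiberg bond orders in the IAO basis. The three bonds to follow are C2-O9, O3-H9 and O9-H9. 4% of the way along the stretch of the path in which the bonds change, the electronic energy at B3LYP-D3(BJ)/def2-SVP in the gas phase lies 8.4 kcal/mol above the complex of the two partners; C2-O9 measures 2.25 Å (bond order 0.14), O3-H9 measures 1.65 Å (0.17), O9-H9 measures 1.01 Å (0.71).

Where does the transition state lie? 30% of the stretch of the path in which the bonds change lies before the transition state. How high is the saddle point? It carries a barrier that comes to 10.4 kcal/mol in electronic energy above the complex of the two partners at B3LYP-D3(BJ)/def2-SVP in the gas phase. Beside that figure stands a barrier that comes to 10.9 kcal/mol in electronic energy above the complex of the two partners at ωB97M-V/def2-TZVP//B3LYP-D3(BJ)/def2-SVP in the gas phase. How far have the forming and breaking bonds come at that point? The three forming and breaking bonds have made 26% of their change in bond order at the transition state, on average: by that measure (under 40% early, over 60% late) it is early; where it lies on the way, in per cent of the stretch, is another measure. The path runs in one stage.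

Now return to H9, with its distances to O3 and O9, and to C2, with its distance to O9. 49% of the way along the stretch of the path in which the bonds change, the electronic energy at B3LYP-D3(BJ)/def2-SVP in the gas phase lies 2.0 kcal/mol above the complex of the two partners; C2-O9 measures 1.86 Å (bond order 0.60), O3-H9 measures 1.03 Å (0.66), O9-H9 measures 1.48 Å (0.22). The path goes on beyond the point at 49% of that stretch: the energy there is still 31.5 kcal/mol above the minimum at the product end of the path. The calculation gives a reaction energy of -29.5 kcal/mol in electronic energy between the minima at the two ends of the path at B3LYP-D3(BJ)/def2-SVP in the gas phase.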